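`CC[C:5](=[O:2])/[CH:6]=[C:3](/C)[O:8][C:1](=O)c1ccccc1Cl>>CC/[C:5]([O:2][C:1](=O)c1ccccc1Cl)=[CH:6]/[C:3](C)=[O:8]`

`CC[C:5](=[O:2])/[CH:6]=[C:3](/C)[O:8][C:1](=O)c1ccc(Cl)cc1>>CC/[C:5]([O:2][C:1](=O)c1ccc(Cl)cc1)=[CH:6]/[C:3](C)=[O:8]`

Each of the two reactions drawn here, read from left to right, is a 1,5-shift of an acyl group between the two oxygens of an enol ester of a 1,3-dicarbonyl compound.

One thing separates the two drawings: the place of the chlorine on the benzene ring. In the 2-chlorophenyl member it sits on the ring carbon beside the one bonded to C1; in the 4-chlorophenyl member it sits on the ring carbon opposite that one. The rest of the two molecules is the same, so one description serves both. Each starting material has a ketone at one end of a three-carbon stretch: C5 carries an ethyl group and is double-bonded to O2. C5 is joined to C6, a carbon with one hydrogen, and C6 is double-bonded to C3. C3 carries a methyl group and O8, and O8 is the ester oxygen, bonded to the carbonyl carbon C1. The acyl group changes oxygens: the O2-C1 bond forms and the O8-C1 bond breaks. Along the chain, C5-C6 rises to a double bond, C3-O8 rises to a double bond, O2-C5 drops to a single bond and C6-C3 drops to a single bond. The chlorophenyl group stands on C1, the atom that gains one oxygen and loses the other, and the chlorine is further off, on that group's ring. The products are again enol esters, with the two ends exchanged: the ethyl-bearing C5 now holds the ester oxygen O2, and the methyl-bearing C3 is now the ketone carbon, with O8 as its carbonyl oxygen.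

Two barriers that lie 1.0 kcal/mol or less apart count as too close to call; the kind of energy and the medium stay the same throughout: electronic energy, in the gas phase; no structure is optimised anew for either level: the geometries are those of B3LYP-D3(BJ)/def2-SVP; a barrier means, for both members, the height above the reactant at its lowest located minimum.

At B3LYP/def2-SVP the barrier is 12.5 kcal/mol for the 2-chlorophenyl member and 15.6 kcal/mol for the 4-chlorophenyl member; the 2-chlorophenyl member's is the lower by 3.1 kcal/mol.

At B3LYP-D3(BJ)/def2-SVP, the 2-chlorophenyl member has a barrier of 12.1 kcal/mol and the 4-chlorophenyl member one of 15.4 kcal/mol; the 2-chlorophenyl member's is the lower by 3.3 kcal/mol.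

The 2-chlorophenyl member's barrier moves by -0.4 kcal/mol from B3LYP/def2-SVP to B3LYP-D3(BJ)/def2-SVP, the 4-chlorophenyl member's by -0.2 kcal/mol; with its sign, as the 4-chlorophenyl member's barrier less the 2-chlorophenyl member's, the gap reads +3.1 kcal/mol and then +3.3 kcal/mol: a move of 0.2 kcal/mol.

Taking the counted pairs of the class together, 311 pairs of 235 reactions, a gap moves by 0.2 kcal/mol in the median where a barrier moves by 0.6 kcal/mol (sizes alone), and by 1.0 kcal/mol or less in eight pairs of ten; where the gap is called at B3LYP/def2-SVP, in 179 pairs, the order holds at B3LYP-D3(BJ)/def2-SVP in 159, turns in none and is too close to call in 20; this pair is among those counted.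

Turning to a further pair of the class, the gap at B3LYP/def2-SVP stands for the gap at B3LYP-D3(BJ)/def2-SVP, give or take 1.0 kcal/mol in eight cases of ten; against a gap's 0.2 kcal/mol, a barrier's own median move is 0.6 kcal/mol: twice as much or more; what is counted is what the change of level does to a pair's gap, not the error of either level.

With 0.2 kcal/mol, the move of this pair's gap lies within the allowance of 1.0 kcal/mol; and the order stands: the lower barrier is the 2-chlorophenyl member's at B3LYP/def2-SVP and at B3LYP-D3(BJ)/def2-SVP.

How often such an estimate holds was counted on some computed cases of the class; for further cases it may hold less often.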